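Start with the two partners as drawn. In `CC[C:3](=[CH2:2])[CH:6]=[O:7]` the atom C3 carries an ethyl group, a terminal methylene C2 through a double bond, and the aldehyde carbon C6, which is doubly bonded to O7. The chain from C2 through C3 and C6 to O7 is thus a run of four atoms with two double bonds. In `C1C[CH:5]=[CH:1]O1` the double bond C1-C5 sits in a ring of five atoms, and C1 is bonded directly to the ring oxygen, while C5 is bonded to a ring methylene.

What must happen to reach `CC[C:3]1=[CH:6][O:7][C@@H:5]2CCO[C@@H:1]2[CH2:2]1`? The bond C2-C1 forms and the bond O7-C5 forms. In the drawn structures C2-C3 drops to a single bond, C6-O7 drops to a single bond, and C1-C5 drops to a single bond, while C3-C6 rises to a double bond. The product holds two fused rings that share C1 and C5. At the transition state the reacting atoms form a ring of six atoms, and the arrangement is endo.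

Three questions are open. Does the path have an intermediate? Where on it does the transition state lie? Which of the two new bonds has come further there?

Two conventions are needed for what comes next. On bonding, by bond order is meant the Wiberg bond order in the IAO basis. On energy, energies are given in electronic energy at B3LYP-D3(BJ)/def2-SVP in the gas phase, unless something else is named, and a barrier is counted from the complex of the two partners.

Look at the reactant end of the path, at the gaps between the two pairs of atoms that are to be joined. In the calculation, 3% into the stretch of the path in which the bonds change, the electronic energy at B3LYP-D3(BJ)/def2-SVP in the gas phase stands at 13.4 kcal/mol above the complex of the two partners; C2-C1 is 2.53 Å long (bond order 0.07), O7-C5 is 2.55 Å long (0.04).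

How many stages lie beyond this point? According to the computed profile, the path has a single stage.

Where is the top? Along the path, the transition state comes at 44% of the stretch of the path in which the bonds change. As for its character, judged by how far the bond changes have come, the transition state is early.

Which new bond has come further at the top? The bond orders say that C2-C1 is further along than O7-C5 at the transition state. Each bond also has its own mark on the path: C2-C1 reaches half of its change at 47% of the stretch of the path in which the bonds change, and O7-C5 reaches half of its change at 58% of that stretch.

How high is the top? The optimised saddle point has a barrier in electronic energy above the complex of the two partners at B3LYP-D3(BJ)/def2-SVP in the gas phase that comes to 26.3 kcal/mol. A single-point energy on the same geometry yields a barrier in electronic energy above the complex of the two partners at ωB97M-V/def2-TZVP//B3LYP-D3(BJ)/def2-SVP in the gas phase that comes to 31.9 kcal/mol.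

What remains is the product end, where the thing to look at is again the two new bonds of the six-membered ring. There, 96% into the stretch of the path in which the bonds change, the electronic energy at B3LYP-D3(BJ)/def2-SVP in the gas phase stands at 9.7 kcal/mol below the complex of the two partners; C2-C1 is 1.56 Å long (bond order 0.96), O7-C5 is 1.63 Å long (0.84).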